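Two bonds have to be made in `F/[CH:9]=[CH:8]/[CH:7]=[CH2:5].CC(C)C(=O)[CH:2]=[CH2:1]>>CC(C)C(=O)[C@H:2]1[C@H:9](F)[CH:8]=[CH:7][CH2:5][CH2:1]1`: C5-C1 and C9-C2. None has to break outright. C1-C2 drops to a single bond, and so do C5-C7 and C8-C9, while C7-C8 rises to a double bond. The fluorine stays on C9, and the isopropyl carbonyl group stays on C2. The step drawn here, read from left to right, is a Diels-Alder reaction.

Where does the structure of the saddle point come from? The saddle point and the minima on both sides were optimised at B3LYP-D3(BJ)/def2-SVP in the gas phase. At the saddle point the reacting atoms form a ring of six atoms, and its shape is exo, with the ketone's carbonyl group s-cis to the C1-C2 double bond. Every further level in this text is a single point on those optimised structures.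

What does the barrier to closing C5-C1 and C9-C2 depend on, once the structures stay as they are? For the energies, here the level is B3LYP-D3(BJ)/def2-SVP in the gas phase, energies are told in electronic energy and a barrier is measured from the separated molecules, save where something else is named.

Take a change of basis set alone. Two levels keep the density functional of the geometry's own level. For the first of them, going from B3LYP-D3(BJ)/def2-SVP to B3LYP-D3(BJ)/6-31G(d)//B3LYP-D3(BJ)/def2-SVP, in electronic energy in the gas phase, moves the barrier, counted from the separated molecules, by 0.8 kcal/mol: the two values count as about the same. For the second, going from B3LYP-D3(BJ)/def2-SVP to B3LYP-D3(BJ)/def2-TZVP//B3LYP-D3(BJ)/def2-SVP, in electronic energy in the gas phase, raises the barrier, counted from the separated molecules, by 4.4 kcal/mol.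

And a change of functional and basis set at once? The two remaining levels differ from the geometry's own level in both, and they share one basis set. The first of this pair comes out like this: going from B3LYP-D3(BJ)/def2-SVP to M06-2X/6-311+G(d,p)//B3LYP-D3(BJ)/def2-SVP, in electronic energy in the gas phase, raises the barrier, counted from the separated molecules, by 5.0 kcal/mol. The second puts another functional on that basis set, and going from B3LYP-D3(BJ)/def2-SVP to ωB97X-D/6-311+G(d,p)//B3LYP-D3(BJ)/def2-SVP, in electronic energy in the gas phase, raises the barrier, counted from the separated molecules, by 6.8 kcal/mol.

How high, then, is the barrier itself at each level? The geometry's own level has a barrier of 7.3 kcal/mol in electronic energy above the separated molecules at B3LYP-D3(BJ)/def2-SVP in the gas phase. In the calculation with the next basis set there stands a barrier of 6.5 kcal/mol in electronic energy above the separated molecules at B3LYP-D3(BJ)/6-31G(d)//B3LYP-D3(BJ)/def2-SVP in the gas phase. The basis set after it has a barrier of 11.7 kcal/mol in electronic energy above the separated molecules at B3LYP-D3(BJ)/def2-TZVP//B3LYP-D3(BJ)/def2-SVP in the gas phase. The pair with the other functionals opens with a barrier of 12.3 kcal/mol in electronic energy above the separated molecules at M06-2X/6-311+G(d,p)//B3LYP-D3(BJ)/def2-SVP in the gas phase. The series closes with a barrier of 14.1 kcal/mol in electronic energy above the separated molecules at ωB97X-D/6-311+G(d,p)//B3LYP-D3(BJ)/def2-SVP in the gas phase.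

What remains is the far end of the path: where does the ring product stand against the two reactants?

Taking the levels in the order used for the barriers, the geometry's own level yields a reaction energy that comes to -47.2 kcal/mol in electronic energy between the separate, relaxed molecules of the two sides at B3LYP-D3(BJ)/def2-SVP in the gas phase. Next stands a reaction energy that comes to -47.7 kcal/mol in electronic energy between the separate, relaxed molecules of the two sides at B3LYP-D3(BJ)/6-31G(d)//B3LYP-D3(BJ)/def2-SVP in the gas phase. Then comes a reaction energy that comes to -40.0 kcal/mol in electronic energy between the separate, relaxed molecules of the two sides at B3LYP-D3(BJ)/def2-TZVP//B3LYP-D3(BJ)/def2-SVP in the gas phase. The pair with the other functionals has a reaction energy that comes to -49.0 kcal/mol in electronic energy between the separate, relaxed molecules of the two sides at M06-2X/6-311+G(d,p)//B3LYP-D3(BJ)/def2-SVP in the gas phase, and then a reaction energy that comes to -49.9 kcal/mol in electronic energy between the separate, relaxed molecules of the two sides at ωB97X-D/6-311+G(d,p)//B3LYP-D3(BJ)/def2-SVP in the gas phase.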